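In `Clc1ccc([NH2+:8][BH3-:7])cc1.COC[CH:6]=[O:9]>>Clc1ccc([NH:8][BH2:7])cc1.COC[CH2:6][OH:9]`, two bonds have to form, H8-O9 and H7-C6, and two have to break, H8-N8 and B7-H7. As drawn, from left to right, this step is a transfer of two hydrogens from an amine borane to a carbonyl group. The four bonds listed fix where each of the two moving hydrogens starts and where it ends. H7 starts on the boron atom B7, which carries two other hydrogens and a formal negative charge, and it ends on the carbonyl carbon C6. H8 starts on the nitrogen atom N8, which carries one other hydrogen and a formal positive charge, and it ends on the carbonyl oxygen O9. N8 also bears a benzene ring with a chlorine atom in the para position. On the other partner, C6 is the carbon of an aldehyde group, joined to a methylene carbon that carries a methoxy group. In the drawn product, C6-O9 drops to a single bond, so O9 ends as the oxygen of a hydroxyl group. The formal charges on B7 and N8 are gone from the drawn product, where B7 and N8 stay joined and each has lost one hydrogen. The ring, the chlorine atom and the methoxy group stand outside the list of bonds drawn to change. What remains open is the place of the transition state, the height of the barrier and the distances at the atoms that move. For the numbers in what comes, the level is B3LYP-D3(BJ)/def2-SVP in the gas phase, the energies are given in electronic energy and a barrier is counted from the complex of the two partners, unless something else is named. Throughout, charges are IAO charges and bond orders are Wiberg bond orders in the IAO basis.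

Where does the transition state lie? The transition state lies at 36% of the stretch of the path in which the bonds change. How high is the barrier to moving H7 and H8? The calculation finds a barrier that comes to 8.3 kcal/mol in electronic energy above the complex of the two partners at B3LYP-D3(BJ)/def2-SVP in the gas phase. Beside it stands a barrier that comes to 12.9 kcal/mol in electronic energy above the complex of the two partners at ωB97M-V/def2-TZVP//B3LYP-D3(BJ)/def2-SVP in the gas phase. How far have the four bonds come at that transition state? Early or late is judged here by the bond orders: on average the four forming and breaking bonds have come 35% of their way at the transition state (early under 40%, late over 60%), which makes it early; the place on the way, in per cent of the stretch, is a second measure. The path has a single stage.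

The atoms to look at are H7 and H8, each with its old and its new partner: 36% of the way along the stretch of the path in which the bonds change, the electronic energy at B3LYP-D3(BJ)/def2-SVP in the gas phase lies 8.3 kcal/mol above the complex of the two partners; H8-O9 measures 1.40 Å (bond order 0.27), H7-C6 measures 1.41 Å (0.40), H8-N8 measures 1.13 Å (0.62), B7-H7 measures 1.35 Å (0.54). Then H7-C6 and H8-O9 are the bonds to look at, with B7-H7 and H8-N8 beside them: 97% of the way along that stretch, the energy lies at -14.6 kcal/mol; H8-O9 measures 0.97 Å (bond order 0.81), H7-C6 measures 1.11 Å (0.91), H8-N8 measures 1.95 Å (0.06), B7-H7 measures 2.15 Å (0.04). In the calculation, the path goes on beyond the point at 97% of that stretch: the energy there is still 9.4 kcal/mol above the minimum at the product end of the path. The whole path shows a reaction energy of -24.0 kcal/mol in electronic energy between the minima at the two ends of the path at B3LYP-D3(BJ)/def2-SVP in the gas phase.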